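In `C/[CH:6]=[NH+:3]/[CH2-:9].O[CH3:7]>>C[CH2:6][NH:3][CH2:9][CH2:7]O`, a methyl group and one hydrogen sit on C6, one hydrogen sits on N3, and C9 is a methylene end. On the other side, a hydroxyl group sits on C7, which carries H7 and two further hydrogens.

The steps of one class all share one pattern of changing bonds between the same elements; in this step a carbon-carbon bond forms, a carbon-hydrogen bond forms, a carbon-hydrogen bond breaks and a carbon-nitrogen double bond becomes a single bond; the members are steps that start from two molecules, taken from a public data set and computed anew. For the class it counts which bonds change and which of them share an atom, nothing else in the molecules; no member has more than 10 non-hydrogen atoms.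

What are the two molecules? The first is an open chain with formal charges on two neighbouring atoms: N3 bears a positive charge and is doubly bonded to C6, while C9 bears a negative charge and is singly bonded to N3. The second is methanol, with C7 as its only carbon.

Which bonds change? The C7-H7 bond breaks, and H7 goes to C6 in the new C6-H7 bond. The C7-C9 bond forms, joining the carbon of methanol to the methylene end. C6-N3 drops to a single bond.

What do the reacting atoms form at the saddle point? C6, N3, C9, C7 and H7 form a ring of five atoms there.

What is new in the product? C6 now bears two hydrogens, which makes an ethyl group on N3. C9 and C7 form a two-carbon link from N3 to the hydroxyl group. N3 and C9 are formally neutral.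

One level throughout, B3LYP-D3(BJ)/def2-SVP, gas phase, geometries and harmonic frequencies included; in this class two molecules meet at the saddle point; each barrier is taken from the separated molecules. Zero-point energy is what a molecule's vibrations keep at absolute zero; a barrier takes in its change from starting point to saddle point. This step has an electronic barrier of 28.3 kcal/mol; with zero-point energy it stands at 27.9 kcal/mol: a correction of -0.4 kcal/mol. 64 of this class's steps give a median correction of -0.9 kcal/mol; their middle four fifths span -1.6 kcal/mol to -0.2 kcal/mol; the step told here lies inside that range. On a further step of the class take 0.9 kcal/mol off the electronic barrier and keep a margin of 0.7 kcal/mol: that held in at least four of five counted steps. Here: 28.3 kcal/mol less 0.9 kcal/mol leaves 27.4 kcal/mol, against 27.9 kcal/mol computed: 0.5 kcal/mol apart, inside the margin.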